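`COC[n:2]1[n:7][n:6][c:5](-c2ccccc2)[n:8]1`

Two bonds have to break, C5-N6 and N2-N7, and the drawing holds no bond that forms: `COC[n:2]1[n:7][n:6][c:5](-c2ccccc2)[n:8]1>>COC[N-:2][N+:8]#[C:5]c1ccccc1.[N:7]#[N:6]`. As drawn, from left to right, this step is a loss of dinitrogen from a 2,5-disubstituted tetrazole to a nitrile imine.

The reactant `COC[n:2]1[n:7][n:6][c:5](-c2ccccc2)[n:8]1` is a five-membered ring of four nitrogens and one carbon. Going round it from N2, one passes N7, N6, C5 and N8, and N8 closes the ring back onto N2. A methoxymethyl group stands on N2 and a phenyl group on C5. Neither group is touched by the bonds that break.

Cutting C5-N6 and N2-N7 divides the ring into two parts. N7 and N6 stay bonded to each other and leave as `N#N`, a molecule of two atoms joined by a triple bond. N2, N8 and C5 stay in one chain, `COC[N-:2][N+:8]#[C:5]c1ccccc1`, with the methoxymethyl group at one end and the phenyl group at the other. In that chain N2 bears a negative formal charge and N8 a positive one, and C5 and N8 are drawn with a triple bond.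

The path comes next, and with it the conventions. Energies are given in electronic energy at B3LYP-D3(BJ)/def2-SVP in the gas phase, unless something else is named, and a barrier is counted from the minimum at the reactant end of the path. Bond orders are Wiberg bond orders in the IAO basis.

The atoms to watch along the path are N2 and N7 on one side of the ring and C5 and N6 on the other. At 3% of the stretch of the path in which the bonds change the electronic energy at B3LYP-D3(BJ)/def2-SVP in the gas phase is 9.3 kcal/mol above the minimum at the reactant end of the path, with C5-N6 at 1.38 Å (bond order 1.25), N2-N7 at 1.45 Å (1.15).

How high is the barrier of this step? In the calculation the path has a barrier of 41.4 kcal/mol in electronic energy above the minimum at the reactant end of the path at B3LYP-D3(BJ)/def2-SVP in the gas phase. Beside it stands a barrier of 49.0 kcal/mol in electronic energy above the minimum at the reactant end of the path at ωB97M-V/def2-TZVP//B3LYP-D3(BJ)/def2-SVP in the gas phase.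

Where does the transition state lie? The transition state comes at 54% of the stretch of the path in which the bonds change.

By bond order, how far along are the two breaking bonds at that point? The two breaking bonds have made 68% of their change in bond order at the transition state, on average: by that measure (under 40% early, over 60% late) it is late; where it lies on the way, in per cent of the stretch, is another measure.

What lengths and bond orders do N2-N7 and C5-N6 show at the transition state? At 54% of the stretch of the path in which the bonds change the electronic energy at B3LYP-D3(BJ)/def2-SVP in the gas phase is 41.4 kcal/mol above the minimum at the reactant end of the path, with C5-N6 at 1.83 Å (bond order 0.50), N2-N7 at 2.15 Å (0.33). The path has a single stage.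

The same four atoms, N2, N7, C5 and N6, are the ones to look at beyond the saddle point. At 98% of the stretch of the path in which the bonds change the electronic energy at B3LYP-D3(BJ)/def2-SVP in the gas phase is 28.7 kcal/mol above the minimum at the reactant end of the path, with C5-N6 at 2.47 Å (bond order 0.07), N2-N7 at 2.55 Å (0.07). At 98% of that stretch the path is not yet at its end: the energy there lies 6.6 kcal/mol above the minimum at the product end of the path. The calculation gives a reaction energy of 22.1 kcal/mol in electronic energy between the minima at the two ends of the path at B3LYP-D3(BJ)/def2-SVP in the gas phase.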